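Student: How does this pair of molecules swap two hydrogens, and how far has each hydrogen come at the saddle point?

Let us read the drawn structures. The reactants are `C[C:6](=[NH:4])[CH3:9]` and `C/[CH:2]=[C:3](/C)[NH2:5]`. In one of them, C6 is doubly bonded to N4 and carries two methyl groups; one of these is C9, which holds H9. In the other, C3 is doubly bonded to C2, carries a methyl group and bears the amino nitrogen N5, which holds H5. C2 has a methyl group of its own. The products are `[H]/[N:5]=[C:3](\C)[CH2:2]C` and `C[C:6]([NH2:4])=[CH2:9]`. Setting the two sides next to each other, C2-H9 forms and H5-N4 forms, while C9-H9 breaks and N5-H5 breaks. C9-C6 rises to a double bond and C6-N4 drops to a single bond. C3-N5 rises to a double bond and C3-C2 drops to a single bond. At the transition state the reacting atoms form a ring of eight atoms.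

What would one expect from the structures alone? The forecaster reasoned that the transfer between the two nitrogens should be intrinsically easy. It reasoned that the transfer between the two carbons should be the hard part and should govern the barrier. The forecaster thought that H9 should therefore sit roughly in the middle between its two carbons. An aza-allyl anion from loss of H5 was thought to be a poor species, since the amino nitrogen should be only weakly acidic. The forecaster pictured H5 as roughly shared between the nitrogens, and it expected C9-H9 to be somewhat further along than H5-N4. For the barrier, the forecaster argued that attraction between the two partners should bring down the apparent height.

The energies are electronic energies at B3LYP-D3/TZVP in the gas phase, each side as the set optimised it, each molecule on its own: the energies and the saddle point come from the RGD1 data set, which assigned the saddle point to this reaction with a trained classifier and reports no path followed from it at a DFT level. Ours are the bond orders (Wiberg, IAO basis) and the IAO charges, at B3LYP-D3(BJ)/def2-SVP on the set's geometries.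

The optimised saddle point has C2-H9 at 1.70 Å and H5-N4 at 1.05 Å and C9-H9 at 1.23 Å and N5-H5 at 1.85 Å at the transition state. For the new bond to nitrogen, the forecast of 1.35 Å for H5-N4 is 0.30 Å longer than the calculated value. The forecast of 1.39 Å for C9-H9 is 0.16 Å longer than the calculated value. The bond orders tell how much of each change is there: N5-H5 has made 87% of its change in bond order, and C2-H9 has made 27% of its change in bond order. As to the two bonds that were set against each other, the forecast that C9-H9 would be further along than H5-N4 at the transition state does not hold: at the transition state, C9-H9 is less advanced than H5-N4; by the shares of their change, 83% for H5-N4 and 32% for C9-H9. Over the whole ring, the four forming and breaking bonds have made 57% of their change in bond order on average, and this is a central transition state.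

Now the energies. The calculation finds a barrier above the separate reactants that comes to 37.0 kcal/mol. On that height, the blind forecast of 22.0 kcal/mol for the barrier lies 15.0 kcal/mol under the calculated value. Between the two sides there is a reaction energy of 1.7 kcal/mol. The way back has a 35.3 kcal/mol reverse barrier above the separate products.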